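Let us put the step on the board: `C[C:3]#[N+:9][CH2-:6].COC(OC)/[CH:4]=[CH:8]/C>>COC(OC)[C@@H:4]1[C:3](C)=[N:9][CH2:6][C@H:8]1C`. The forecaster reasoned at once that the step should be strongly exothermic, with two new sigma bonds paid for by pi bonds alone. It reasoned that the saddle point should therefore come early and that both forming bonds should be long.

As drawn, from left to right, this step is a 1,3-dipolar cycloaddition of a nitrile ylide to an alkene. Partner A is `[CH2-:6][N+:9]#[C:3]C`, which bears C3, C6 and N9, and partner B is `C/[CH:8]=[CH:4]/C(OC)OC`, which bears C4 and C8. We read the drawing together. On the left, C3 carries a methyl group and N9 stands between C3 and C6. In the alkene, C4 carries the acetal carbon with its two methoxy groups and C8 carries a methyl group. On the right, C3-C4 and C6-C8 are the new bonds, so C4, C3, N9, C6 and C8 make up a five-membered ring. C3 is doubly bonded to N9 there, and C4-C8 has dropped from a double to a single bond.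

The forecaster pictured C3 as the electrophilic end of the dipole and C6 as its nucleophilic end, and was probably mistaken, since the nucleophilic end of a simple nitrile ylide is usually the nitrile carbon, here C3. It expected C6-C8 to be the shorter of the two forming bonds and C3-C4 the longer, with only a methyl group on C8 and the acetal on C4. For the barrier the forecaster thought the very high-lying occupied orbital of the dipole would make it highly reactive. It reasoned that the alkene would bring no activation and that the acetal would add a load of its own. The forecaster argued that counting from the complex would add to the barrier since some complexation energy would have to be given up.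

Now we turn to the calculation and begin with the geometry of the saddle point. The optimised structure has C3-C4 at 2.42 Å at the transition state. The forecast of 2.32 Å for C3-C4 is 0.10 Å shorter than the calculated value and counts as a hit. Beside it on the board we write C6-C8 at 2.55 Å. The forecast of 2.22 Å for C6-C8 is 0.33 Å shorter than the calculated value. C3-C4 at the transition state, 2.42 Å, is shorter than C6-C8, 2.55 Å. The guess that C6-C8 would be the shorter forming bond does not hold. For scale, the finished ring has C3-C4 at 1.53 Å at the product end of the path and C6-C8 at 1.55 Å.

Before we speak of bonding we fix our terms: the charges are IAO charges and the bond orders are of Wiberg's kind, in the IAO basis, at B3LYP-D3(BJ)/def2-SVP. In those terms we read a bond order of 0.21 for C3-C4 at the transition state and a bond order of 0.22 for C6-C8. Two other bonds belong on the board as well, with a bond order of 1.67 for C4-C8 and a bond order of 1.42 for C6-N9. C3-C4 has covered 22% of the way to its product bond order, and C6-C8 has covered 23% of the way to its product bond order. At the transition state, C6-C8 and C3-C4 are about equally far along, with a synchronicity of 0.97 at the transition state. On average the two forming bonds stand at 22% of their change in bond order at the transition state. Now the look of the saddle point as a whole: the blind forecast that the transition state would be early holds: the saddle point is early. The path runs in one stage.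

As for charge between the two fragments, partner A has given up 0.12 e of charge at the transition state, and partner B has taken up 0.12 e of charge at the transition state. Next we turn to the frontier orbitals: the gap from the HOMO of partner A to the LUMO of partner B at B3LYP-D3(BJ)/def2-SVP, 5.5 eV, is smaller than the gap from the HOMO of partner B to the LUMO of partner A at B3LYP-D3(BJ)/def2-SVP, 6.8 eV.

Before we write down any energy, we agree how to read it: unless the sentence names something else, read every energy as electronic energy at ωB97M-V/def2-TZVP on geometries from B3LYP-D3(BJ)/def2-SVP in the gas phase and every barrier as measured from the complex of the two partners. What does it cost to distort the partners into this shape? The electronic distortion energy of partner B at B3LYP-D3(BJ)/def2-SVP in the gas phase, 4.5 kcal/mol, is smaller than that of partner A, 10.5 kcal/mol. Against that cost we set an electronic interaction energy of -13.6 kcal/mol between the two distorted partners at the transition state at B3LYP-D3(BJ)/def2-SVP in the gas phase. The whole step comes to a reaction energy of -74.8 kcal/mol at ωB97M-V/def2-TZVP//B3LYP-D3(BJ)/def2-SVP in the gas phase, in electronic energy, between the minima at the two ends of the path.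

That leaves the height of the climb. On the geometries optimised at B3LYP-D3(BJ)/def2-SVP, the saddle point's and those of the minima on both sides, the barrier in electronic energy above the complex of the two partners in the gas phase comes to 8.4 kcal/mol at B3LYP-D3(BJ)/def2-SVP, 9.0 kcal/mol at M06-2X/6-311+G(d,p), 7.0 kcal/mol at PBE0-D3(BJ)/def2-SVP, 11.4 kcal/mol at ωB97X-D/def2-TZVP and 9.9 kcal/mol at ωB97M-V/def2-TZVP. The blind forecast of 11.0 kcal/mol for the barrier in electronic energy above the complex of the two partners at ωB97M-V/def2-TZVP//B3LYP-D3(BJ)/def2-SVP in the gas phase lies 1.1 kcal/mol over the calculated value and counts as a hit.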